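Which bonds change when ethene meets the hydroxylated allene drawn here, and what does the barrier of this step come to in two kinds of calculation? As drawn in `[CH2:9]=[CH2:1].C=[C:3]=[C:7](O)[CH2:4]O>>C=[C:3](/[C:7](O)=[CH:4]\O)[CH2:1][CH3:9]`, a hydroxyl group sits on C7, the neighbouring carbon C4 bears a second hydroxyl group and the hydrogen H4, and C1 and C9 bear hydrogens alone. The steps of one class all share one pattern of changing bonds between the same elements; in this step a carbon-carbon bond forms, a carbon-hydrogen bond forms, a carbon-hydrogen bond breaks, a carbon-carbon single bond becomes a double bond and two carbon-carbon double bonds become single bonds; the members are steps that start from two molecules, taken from a public data set and computed anew. The sorting looks at the changing bonds and at which of them share an atom, at nothing beyond in the molecules; the members hold up to 10 non-hydrogen atoms. One partner is ethene, with C1-C9 as its double bond. The other is an allene whose central carbon C3 is double-bonded to C7 and to a methylene carbon. H4 passes from one partner to the other: C4-H4 breaks and C9-H4 forms. In the same step C1-C3 forms, joining an ethene carbon to the central allene carbon. C7-C4 rises to a double bond, while C7-C3 and C1-C9 each drop to a single bond. At the saddle point C1, C3, C7, C4, H4 and C9 form a ring of six atoms. New in the product are an ethyl group on C3, with the former H4 on its methyl carbon C9, and a double bond between C7 and C4, each of which bears a hydroxyl group. The geometries come from B3LYP-D3(BJ)/def2-SVP; the barriers, electronic energies in the gas phase, count from the separated molecules. This step's barrier is 30.9 kcal/mol at M06-2X/def2-TZVP and 31.1 kcal/mol at ωB97M-V/def2-TZVP: it moves by +0.2 kcal/mol. Eight of ten of the 41 steps of its class computed alike show a move between +0.5 kcal/mol and +1.5 kcal/mol, with a median of +1.1 kcal/mol: this step lies under the lower end of that span. What carries over to a next step computed alike is the barrier at M06-2X/def2-TZVP plus the class's median, with an allowance of 0.6 kcal/mol, as an estimate of the barrier at ωB97M-V/def2-TZVP: of the steps counted, eight of ten or more bear that out. With nothing added this step's barriers at M06-2X/def2-TZVP and at ωB97M-V/def2-TZVP lie 0.2 kcal/mol apart; with the median added the sum reads 32.0 kcal/mol and misses by 0.9 kcal/mol: outside the allowance; here the barrier at M06-2X/def2-TZVP taken as it is lies nearer than the sum. This step is one of the 41 steps counted.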